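The groups on and next to the reacting atoms can be read straight off the drawing: `C[C:6](C(C(F)(F)F)C(F)(F)F)([CH3:2])[N+:1](C)(C)[O-:8]>>C[C:6](C(C(F)(F)F)C(F)(F)F)=[CH2:2].C[N:1](C)[OH:8]`. The step drawn here, read from left to right, is a Cope elimination. The starting molecule is an amine oxide. N1 carries a formal plus charge and has four neighbours: two methyl groups, C6, and O8, which carries a formal minus charge. C6 bears no hydrogen. Besides N1, it holds a methyl group, the carbon C2, and a carbon that bears one hydrogen and two trifluoromethyl groups. C2 is a methyl carbon, and H2 is one of its three hydrogens. The reacting atoms form a chain in the starting molecule: H2 is joined to C2, C2 to C6, C6 to N1, and N1 to O8. H2 passes from C2 to O8: H2-C2 breaks and H2-O8 forms. C6-N1 breaks in the same step, which splits the molecule in two, and C2-C6 rises to a double bond. One product is the alkene `[CH2:2]=[C:6](C)C(C(F)(F)F)C(F)(F)F`, with a methylene end at C2. The other is the hydroxylamine `C[N:1](C)[OH:8]`, in which N1 is a neutral nitrogen bonded to O8, and O8 bears the former H2. Neither product carries a formal charge. The zero of every barrier is the reactant at its lowest located minimum; every barrier here is an electronic energy at B3LYP-D3(BJ)/def2-SVP; no structure was relaxed in a solvent model: each such model acts on the gas-phase geometries as they are. In the gas phase this step's barrier is 7.3 kcal/mol; in a conductor-like polarizable continuum model of toluene it is 8.9 kcal/mol; the shift with the change of medium is +1.6 kcal/mol. Looking at all 86 counted steps of this class, the same change of medium shifts the barrier by +2.4 kcal/mol in the median, and by +1.5 kcal/mol to +3.0 kcal/mol in eight of ten; this step is not one of the counted; it lies within that span. When a further step of the class is taken up, the class's rule gives that step's barrier in the conductor-like model of toluene as the one in the gas phase plus 2.4 kcal/mol; the margin on that is 0.9 kcal/mol (so far does the span reach from its median); the margin takes up the spread of the shift: how near a continuum model comes to a real solvent is another matter. With this step's own numbers the rule reads 7.3 kcal/mol plus 2.4 kcal/mol, or 9.7 kcal/mol; computed in the conductor-like model of toluene, the barrier is 8.9 kcal/mol, so that 0.8 kcal/mol lies between the two, inside the margin; with nothing added the gap would be 1.6 kcal/mol. B3LYP-D3(BJ)/def2-SVP puts this step's gas-phase barrier too low: on the same geometries ωB97M-V/def2-TZVP gives 16.6 kcal/mol.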